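Read from the structures of `Clc1ccc([C:6]#[N+:3][S-:7])cc1.N#CC[CH:2]=[CH2:4]>>N#CC[C@H:2]1[S:7][N:3]=[C:6](c2ccc(Cl)cc2)[CH2:4]1`, C6 carries a chlorophenyl ring. N3, bonded to C6, bears the formal positive charge, and S7, bonded to N3, bears the formal negative charge. On the alkene, C2 carries a cyanomethyl group and one hydrogen, while C4 is a methylene end with no substituent. C6 and S7 are the two ends of the three-atom unit, and each must find one alkene carbon: C6-C4 is the new carbon-carbon bond and S7-C2 the new sulfur-carbon bond, so a ring closes. C4-C2 drops to a single bond. C6-N3, drawn triple in the reactant, stands double in the product. The product ring has five members: C2, S7, N3, C6 and C4. As drawn, from left to right, this step is a 1,3-dipolar cycloaddition of a nitrile sulfide to an alkene.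

The saddle point of this step and the minima on both sides were optimised at B3LYP-D3(BJ)/def2-SVP, in gas phase; each other level here is a single point on those geometries. How high is the barrier at the level of the geometry? What does each other level do to that number? And what of the reaction energy? Barriers are counted from the separated molecules; unless something else is named they are given in electronic energy, in the gas phase, at B3LYP-D3(BJ)/def2-SVP.

Start with the correction itself: at B3LYP-D3(BJ)/def2-SVP, in electronic energy, the D3(BJ) dispersion term lowers the barrier, counted from the separated molecules, by 9.3 kcal/mol. Next comes a switch of method: set against B3LYP-D3(BJ)/def2-SVP, M06-2X/6-311+G(d,p)//B3LYP-D3(BJ)/def2-SVP raises the barrier, counted from the separated molecules, by 4.6 kcal/mol, both in electronic energy in the gas phase. On a second basis set with the same method, set against B3LYP-D3(BJ)/def2-SVP, M06-2X/6-31G(d)//B3LYP-D3(BJ)/def2-SVP raises the barrier, counted from the separated molecules, by 4.1 kcal/mol, both in electronic energy in the gas phase. Last in line, set against B3LYP-D3(BJ)/def2-SVP, PBE0-D3(BJ)/def2-TZVP//B3LYP-D3(BJ)/def2-SVP raises the barrier, counted from the separated molecules, by 1.3 kcal/mol, both in electronic energy in the gas phase.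

What, then, are the barriers themselves? In the same order, with the saddle point and the minima on both sides kept as optimised at B3LYP-D3(BJ)/def2-SVP, the barrier in electronic energy above the separated molecules in the gas phase comes to 3.3 kcal/mol at B3LYP-D3(BJ)/def2-SVP, 12.6 kcal/mol at B3LYP/def2-SVP, 7.9 kcal/mol at M06-2X/6-311+G(d,p), 7.4 kcal/mol at M06-2X/6-31G(d) and 4.6 kcal/mol at PBE0-D3(BJ)/def2-TZVP.

Now the two sides of the step, with the five-membered ring on one side and the two open molecules on the other. The level of the geometry yields a reaction energy of -46.2 kcal/mol in electronic energy between the separate, relaxed molecules of the two sides at B3LYP-D3(BJ)/def2-SVP in the gas phase. Beside it stands a reaction energy of -37.6 kcal/mol in electronic energy between the separate, relaxed molecules of the two sides at B3LYP/def2-SVP//B3LYP-D3(BJ)/def2-SVP in the gas phase. The next two values are a reaction energy of -49.5 kcal/mol in electronic energy between the separate, relaxed molecules of the two sides at M06-2X/6-311+G(d,p)//B3LYP-D3(BJ)/def2-SVP in the gas phase and a reaction energy of -51.8 kcal/mol in electronic energy between the separate, relaxed molecules of the two sides at M06-2X/6-31G(d)//B3LYP-D3(BJ)/def2-SVP in the gas phase. The series closes with a reaction energy of -53.9 kcal/mol in electronic energy between the separate, relaxed molecules of the two sides at PBE0-D3(BJ)/def2-TZVP//B3LYP-D3(BJ)/def2-SVP in the gas phase.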